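Start with the groups around the reacting atoms in `CC(=O)Oc1cc[c:9]([O:5]/[C:7](C)=[N:4]/C)cc1>>CC(=O)Oc1cc[c:9]([N:4](C)[C:7](C)=[O:5])cc1`. As drawn, from left to right, this step is a Chapman rearrangement. The molecule on the left is an aryl imidate. C9 is a carbon of a benzene ring and carries O5, which is singly bonded to C7. C7 carries a methyl group and a double bond to N4, and N4 carries a methyl group of its own and no hydrogen. The reacting atoms make an open chain: C9, O5, C7, N4. The two ring carbons beside C9 carry hydrogen only. Para to C9 the ring holds an acetoxy group, an ester oxygen bonded to the ring with an acetyl group on it. Every bond of that ester is drawn the same on both sides of the arrow, and the ring itself keeps all its atoms. Neither molecule carries a formal charge, and reactant and product are isomers: one molecule goes in and one comes out, with nothing added and nothing lost. Four bonds change, all among the four reacting atoms. C9-N4 forms and C9-O5 breaks, which takes the aryl ring off oxygen and puts it on nitrogen. O5-C7 rises to a double bond and C7-N4 drops to a single bond. The product is a tertiary amide. N4 now bears the ring, its methyl group and C7; C7 is a carbonyl carbon with O5 and its methyl group; O5 holds C7 alone, and C9 holds N4 in its place. Gas phase, electronic energies, barriers from the reactant at its lowest located minimum; the geometries come from B3LYP-D3(BJ)/def2-SVP. -3.2 kcal/mol: by so much this step's barrier moves from M06-2X/def2-TZVP, 43.9 kcal/mol, to ωB97M-V/def2-TZVP, 40.7 kcal/mol. Its class, 102 steps computed alike, has a median of -3.0 kcal/mol for that change, with eight of ten from -3.7 kcal/mol to -2.7 kcal/mol: this step lies inside that span. What to allow for on a next step of this class computed alike: 0.7 kcal/mol around the barrier at M06-2X/def2-TZVP with the class's median added, as in eight of ten or more of these steps. On this step itself 43.9 kcal/mol with the median added gives 40.9 kcal/mol, 0.2 kcal/mol from the 40.7 kcal/mol at ωB97M-V/def2-TZVP: within that allowance.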